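`[Cl:5][C:8][Cl:9].COC(=O)OC(C)(C)[C:2]#[CH:1]`

Both alkynes have the same frame: C1 is the terminal alkyne carbon with its hydrogen, and C2 is bonded to a quaternary carbon bearing two methyl groups. The methoxycarbonyloxy member, drawn as `[Cl:5][C:8][Cl:9].COC(=O)OC(C)(C)[C:2]#[CH:1]>>COC(=O)OC(C)(C)[C:2]1=[CH:1][C:8]1([Cl:5])[Cl:9]`, has an oxygen of a carbonate group on that quaternary carbon. The ethoxycarbonyl member, drawn as `[Cl:5][C:8][Cl:9].CCOC(=O)C(C)(C)[C:2]#[CH:1]>>CCOC(=O)C(C)(C)[C:2]1=[CH:1][C:8]1([Cl:5])[Cl:9]`, has the carbonyl carbon of an ester group in that position. In each drawing the carbene carbon C8, with its two chlorines, is joined to C1 and C2: C8-C1 and C8-C2 form, and the triple bond C1-C2 becomes a double bond. Each product is a three-membered ring with two chlorines on one carbon. The one change therefore stands on neither alkyne carbon: the atom that differs lies two bonds away from C2.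

The forecaster reasoned that the carbene would act as an electrophile and that its barrier should depend on how much electron density the triple bond offers. It reasoned that the shared quaternary carbon would leave the surroundings of the reacting atoms alike in both members. An oxygen on that carbon was expected to draw density from the triple bond more strongly than a carbonyl carbon would. The forecaster judged that the lone pairs of the carbonate oxygen would be tied up with its carbonyl. The forecaster concluded that the ethoxycarbonyl member would have the lower barrier and that the gap would be small because the effect must pass through a saturated carbon.

What follows is electronic energy at ωB97M-V/def2-TZVP on geometries from B3LYP-D3(BJ)/def2-SVP in the gas phase, with each barrier counted from the separated molecules, wherever nothing else is named. On the order of the two members, the blind forecast that the ethoxycarbonyl member would have the lower barrier holds: the barrier in electronic energy above the separated molecules at ωB97M-V/def2-TZVP//B3LYP-D3(BJ)/def2-SVP in the gas phase for the methoxycarbonyloxy member, 3.0 kcal/mol, is higher than that for the ethoxycarbonyl member, 1.0 kcal/mol. The blind forecast of 0.8 kcal/mol for the gap by which the ethoxycarbonyl member would lie below the other, both barriers taken in electronic energy above the separated molecules at ωB97M-V/def2-TZVP//B3LYP-D3(BJ)/def2-SVP in the gas phase, came out 1.2 kcal/mol too small, which counts as a hit. Across the one change of group, the barrier in electronic energy above the separated molecules at ωB97M-V/def2-TZVP//B3LYP-D3(BJ)/def2-SVP in the gas phase of the ethoxycarbonyl member lies 2.0 kcal/mol below that of the methoxycarbonyloxy member.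

The quaternary carbon is bonded to C2. The bond to ask about next is C8-C2. The saddle point of the methoxycarbonyloxy member has a C8-C2 distance of 2.18 Å at the transition state of the methoxycarbonyloxy member, and that of the ethoxycarbonyl member has a C8-C2 distance of 2.15 Å at the transition state of the ethoxycarbonyl member. At the terminal carbon, the methoxycarbonyloxy member shows a C8-C1 distance of 2.61 Å at the transition state of the methoxycarbonyloxy member, and the ethoxycarbonyl member shows a C8-C1 distance of 2.58 Å at the transition state of the ethoxycarbonyl member.

For the progress of these bonds, bond orders are Wiberg bond orders in the IAO basis, at B3LYP-D3(BJ)/def2-SVP. The two members are about the same in the share of its change in bond order that C8-C1 has made and the share of its change in bond order that C8-C2 has made, all at the transition state. Within the ethoxycarbonyl member, at the transition state of the ethoxycarbonyl member, C8-C2 and C8-C1 are about equally far along. As for the position on the path, the transition state is early in both members.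

At the end of the step, the reaction energy in electronic energy between the separate, relaxed molecules of the two sides at ωB97M-V/def2-TZVP//B3LYP-D3(BJ)/def2-SVP in the gas phase for the methoxycarbonyloxy member, -69.2 kcal/mol, and that for the ethoxycarbonyl member, -68.6 kcal/mol, are about the same. Last comes the method that supplied the geometries, where the barrier in electronic energy above the separated molecules at B3LYP-D3(BJ)/def2-SVP in the gas phase for the ethoxycarbonyl member, -4.9 kcal/mol, is lower than that for the methoxycarbonyloxy member, -1.9 kcal/mol.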